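`COC[C@H:4]1[CH:6]=[CH:5][CH:8]=[CH:1]1`

A methoxymethyl group sits on C4 and stays there from one side of the reaction to the other: `COC[C@H:4]1[CH:6]=[CH:5][CH:8]=[CH:1]1>>COC[C:4]1=[CH:6][CH:5]=[CH:8][CH2:1]1`. Its methylene carbon is bonded directly to C4, and its oxygen joins that methylene carbon to a methyl group. Besides this group, C4 carries H4 and the two ring carbons C6 and C1. The remaining ring positions, C1, C6, C5 and C8, each carry one hydrogen in the reactant and no other substituent.

What is the starting molecule? The reactant, `COC[CH:4]1[CH:6]=[CH:5][CH:8]=[CH:1]1`, is a cyclopentadiene: a ring of five carbon atoms with two double bonds, one between C6 and C5 and one between C8 and C1. C4 is its one ring carbon without a double bond, and it bears the methoxymethyl group and H4.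

What is the product? In `COC[C:4]1=[CH:6][CH:5]=[CH:8][CH2:1]1` the ring is still made of the same five carbon atoms, and the double bonds now lie between C4 and C6 and between C5 and C8. C4 bears the methoxymethyl group and no hydrogen. C1 has become the ring methylene carbon, with the former H4 as one of its two hydrogens.

As drawn, from left to right, this step is a [1,5]-sigmatropic hydrogen shift.

Which bonds are made and lost? One bond forms and one breaks, and both involve H4: H4-C1 forms and H4-C4 breaks. C4 and C1 are neighbours in the ring, so H4 passes from one ring carbon to the carbon next to it.

What happens to the bonds of the ring? C4-C6 rises to a double bond, and so does C5-C8. C6-C5 drops to a single bond, and so does C8-C1. All five carbon atoms stay in one ring throughout.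

What stands at the two ends of the hydrogen's passage? At C4, the carbon that H4 leaves, stands the methoxymethyl group. At C1, the carbon that receives H4, stands a single hydrogen and no substituent.

A bond's progress is the share made of its change in Wiberg bond order from end to end of the path; the energies, electronic, in the gas phase, at B3LYP-D3(BJ)/def2-SVP, count from the minimum at the reactant end of the path. 25.0 kcal/mol up to the saddle point, -2.1 kcal/mol from end to end of the path. At the saddle point H4-C1 measures 1.32 Å (bond order 0.43) and H4-C4 measures 1.31 Å (bond order 0.43).

At the saddle point the two forming and breaking bonds have come 50% of their way on the mean; its class, 508 steps computed alike, has a median of 49%, with eight of ten from 47% to 51%: this step lies at the upper edge of that span, within a point of its end. Cut in two at their median reaction energy, -3.4 kcal/mol, these steps stand so: the half with the lower reaction energies has its saddle points at a median of 49%, the other half at 50%: within a point of each other: in this class the two halves do not part; this step is of the half with the higher reaction energies. Three classes computed alike, in the order of their median reaction energies, each with that median and with the median of how far the bonds have come at its saddle points: a 1,3-dipolar cycloaddition of an azimine to an alkyne, 158 steps: -51.5 kcal/mol, 30%; a four-electron ring opening of a 2H-oxete, 209 steps: -27.6 kcal/mol, 48%; this step's class, 508 steps: -3.4 kcal/mol, 49%. Within 2 points of the median of this step's class: there lie eight of ten or more of its steps, and so much a next step of the class has to allow for.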